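Question: how high is the barrier of this step, and what do the transition state and its two forming bonds look like?

The forecaster saw the structures, the bonds that change, the level and the medium; it saw no number of the calculation. The step drawn here, read from left to right, is a [2+2] cycloaddition of two ketenes to a 4-alkylidene beta-lactone (the diketene type). Partner A is `CC[CH:7]=[C:1]=O`, which bears C1 and C7, and partner B is `COC(C)=[C:2]=[O:3]`, which bears C2 and O3. In partner A, C7 carries the ethyl group and is double-bonded to C1, and C1 also holds a carbonyl oxygen. In partner B, C2 is double-bonded to O3 and to a carbon that bears a methyl group and a methoxy group. C7-C2 and C1-O3 are the two new bonds. C7-C1 and C2-O3 each drop to a single bond. The drawn product has a four-membered ring.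

The forecaster pictured C7 attacking C2 with O3 closing onto C1. It reasoned that the in-plane orbitals of the cumulene should let the carbon-carbon bond form ahead of the carbon-oxygen bond. It expected C7-C2 to have come close to a bonding distance at the transition state. It expected C1-O3 to stay clearly longer. The forecaster judged that the ethyl group should make C7 a good nucleophile. It reasoned that two partners polarized in complementary ways should ease the step. It also argued that forming two heavy-atom bonds and closing a ring should still cost energy. From this it guessed one figure for the barrier above the prereactive complex. The forecaster judged the transition state central overall because one bond should be well advanced and the other should have barely begun.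

Now the calculation, item by item, starting with the geometry. The saddle point has a single imaginary frequency of 148i cm-1. The optimised structure has a C7-C2 distance of 1.67 Å at the transition state; the forecast of 2.05 Å for C7-C2 was 0.38 Å too long. On the oxygen side, the geometry shows a C1-O3 distance of 2.54 Å; the forecast of 2.55 Å for C1-O3 was 0.01 Å too long, which counts as a hit. The path ends with a C7-C2 distance of 1.51 Å at the product end of the path and a C1-O3 distance of 1.39 Å. Of the stretching of the two forming bonds in the imaginary mode, C1-O3 makes up 78%.

How far has each bond come at the saddle point? The bond orders are of Wiberg's kind, in the IAO basis and the charges are IAO charges, at B3LYP-D3(BJ)/def2-SVP. The two forming bonds show C7-C2 with a bond order of 0.69 at the transition state and C1-O3 with a bond order of 0.12. The two double bonds that the partners bring show C7-C1 with a bond order of 1.21 and C2-O3 with a bond order of 1.47. C7-C2 has covered 70% of the way to its product bond order, and C1-O3 has covered 12% of the way to its product bond order. On average the two forming bonds stand at 41% of their change in bond order, with a synchronicity of 0.28 at the transition state. On the overall position of the saddle point, the blind forecast that the transition state would be central holds: this is a central transition state.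

How much charge has crossed between the two molecules by this point? Partner A has given up 0.46 e of charge at the transition state, and partner B has taken up 0.46 e of charge at the transition state. Atom by atom, the path starts with C7 with a charge of -0.35 e at the reactant end of the path and comes to C7 with a charge of -0.19 e at the transition state. The same comparison for the oxygen sets O3 with a charge of -0.28 e at the reactant end of the path beside O3 with a charge of -0.56 e at the transition state.

The frontier orbitals of the separate molecules are the next thing to read. Partner A has the HOMO of partner A at -6.3 eV at B3LYP-D3(BJ)/def2-SVP and the LUMO of partner A at -1.0 eV at B3LYP-D3(BJ)/def2-SVP. Partner B has the HOMO of partner B at -5.9 eV at B3LYP-D3(BJ)/def2-SVP and the LUMO of partner B at -1.3 eV at B3LYP-D3(BJ)/def2-SVP. The gap from the HOMO of partner A to the LUMO of partner B at B3LYP-D3(BJ)/def2-SVP, 4.9 eV, and the gap from the HOMO of partner B to the LUMO of partner A at B3LYP-D3(BJ)/def2-SVP, 4.9 eV, are about the same.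

That leaves the energies. Barriers are counted from the complex of the two partners; unless something else is named they are given in electronic energy, in the gas phase, at ωB97M-V/def2-TZVP//B3LYP-D3(BJ)/def2-SVP. Between the two ends of the step lies a reaction energy of -37.7 kcal/mol in electronic energy between the minima at the two ends of the path at ωB97M-V/def2-TZVP//B3LYP-D3(BJ)/def2-SVP in the gas phase. The climb can be split into what each molecule pays to reach its shape at the saddle point and what the two gain from each other there. The electronic distortion energy of partner B at B3LYP-D3(BJ)/def2-SVP in the gas phase, 29.3 kcal/mol, is larger than that of partner A, 11.4 kcal/mol. The 11.4 kcal/mol of electronic energy to distort partner A, the 29.3 kcal/mol of electronic energy to distort partner B and the electronic interaction energy of -31.1 kcal/mol between them add up to the barrier of 9.6 kcal/mol in electronic energy above the separated molecules at B3LYP-D3(BJ)/def2-SVP in the gas phase. The height asked for in the question is a barrier in electronic energy above the complex of the two partners at ωB97M-V/def2-TZVP//B3LYP-D3(BJ)/def2-SVP in the gas phase that comes to 15.7 kcal/mol. The blind forecast of 22.0 kcal/mol for the barrier in electronic energy above the complex of the two partners at ωB97M-V/def2-TZVP//B3LYP-D3(BJ)/def2-SVP in the gas phase was 6.3 kcal/mol too high.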